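How do I read these two reactions forward from their structures, and what does the calculation make of each?

Begin with the atoms that carry labels, and with the first reaction, `C=[CH:13][NH:6][O:7][CH2:12]O>>[H]/[N:6]=[O+:7]\[CH-:12]O.C=[CH2:13]`. The reactant is an open chain with a vinyl group at one end and a hydroxyl group at the other. C13 is the inner carbon of the vinyl group: it bears a hydrogen and is joined to nitrogen. N6 is that nitrogen, which bears a hydrogen too and links C13 to O7. O7 is an oxygen that bears no hydrogen and links N6 to C12. C12 is a methylene carbon, joined to O7 and to the hydroxyl group. H12 is one of the hydrogens on C12.

The second reaction, `[H]/N=[CH:8]/[CH2:3][C:11](C)(C)[CH:4]=O>>C[C:11](C)=[CH2:3].[H]/N=[CH:8]/[CH:4]=O`, has four labelled carbons and no named hydrogen. Its reactant is also an open chain, with an imine group at one end and an aldehyde group at the other. C8 is the imine carbon, double-bonded to a nitrogen that bears a hydrogen and single-bonded to C3. C3 is a methylene carbon between C8 and C11. C11 bears no hydrogen: it carries two methyl groups besides C3 and C4. C4 is the aldehyde carbon, joined to C11 and double-bonded to oxygen.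

Now follow the bonds of the first reaction. C13-H12 forms and C12-H12 breaks: the hydrogen passes from the carbon with the hydroxyl group to the vinyl carbon at the other end of the chain. N6-C13 breaks in the same step. C13, now a methylene end, leaves with its partner carbon as ethene, `C=C`. What remains of the chain is `[H]/[N:6]=[O+:7]\[CH-:12]O`. In that drawing N6 keeps its hydrogen, O7 stays joined to C12, and the hydroxyl group stays on C12. The nitrogen and the oxygen now have a double bond between them, O7 has a formal plus charge and C12 a formal minus charge. The reactant as drawn has no formal charges at all.

In the second reaction the atom that moves is a carbon. C4-C8 forms, C11-C4 breaks and C3-C8 breaks: C4 passes from C11 to C8 and takes its oxygen along. C11-C3 rises to a double bond. The alkene that comes away is `[CH2:3]=[C:11](C)C`, with its methylene end at C3 and both methyl groups on C11. What remains is `[H]/N=[CH:8]/[CH:4]=O`, in which C8 keeps its imine nitrogen and C4 its aldehyde oxygen, the two carbons now joined directly. The reacting atoms form a ring of four atoms at the transition state.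

The two drawings share a shape: in each an atom passes from one place in the chain to another, a bond in the chain is cut, and an alkene leaves. They part in much else. The first reaction ends with formal charges in its drawing and the second ends neutral; the first chain holds a nitrogen linked directly to an oxygen and a hydroxyl group, the second an imine group, an aldehyde group and two methyl groups. Side by side, in the first reaction a hydrogen is among the atoms whose bonds form or break, in the second reaction none is; both start from one molecule and end as more than one; the two are paired because their electronic barriers lie within 5.0 kcal/mol, their heavy atoms within three, they share no molecule and are not of one class.

The hydrogens of the first reaction sit on the vinyl carbons, on N6, on C12 and on the hydroxyl oxygen. In the second reaction they sit on the imine nitrogen, on C8, C3 and C4, and on the methyl groups. In the calculation each drawing runs from a reactant at the left of the arrow, through a saddle point, to what stands at the right. Each barrier is counted from the minimum at the reactant end of the path; all stand at ωB97M-V/def2-TZVP on geometries from B3LYP-D3(BJ)/def2-SVP in the gas phase. A frequency calculation at B3LYP-D3(BJ)/def2-SVP gives the zero-point and thermal terms; the temperature is 298.15 K. The first reaction moves a hydrogen onto the vinyl carbon and frees ethene; the second moves the aldehyde carbon onto the imine carbon and frees the alkene.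

The barrier of the first reaction, kind by kind, in kcal/mol: 86.3 (electronic energy), 82.4 (with zero-point energy), 82.3 (enthalpy), 82.7 (free energy, harmonic, 1 atm), 82.4 (free energy, low modes after Grimme, 1 M). The second reaction's barrier in kcal/mol: electronic energy 85.2; with zero-point energy 82.6; enthalpy 82.4; free energy (harmonic, 1 atm) 83.3; free energy (low modes after Grimme, 1 M) 82.9. From 1 atm to 1 M neither free-energy barrier moves: in each reaction one species becomes one saddle point. The low modes' treatment after Grimme moves the first reaction's barrier by -0.3 and the second's by -0.4 kcal/mol in the last step, apart from the standard state.

The first reaction's barrier is the higher by 1.1 kcal/mol in electronic energy; in free energy (low modes after Grimme, 1 M) no more than 1.0 kcal/mol lies between the two. Zero-point energy gives -1.3, the step to enthalpy +0.1, the step to free energy -0.5 and the last step +0.1 kcal/mol to the first reaction's barrier less the second's: in sum -1.6 kcal/mol, from +1.1 kcal/mol in electronic energy to -0.5 kcal/mol in free energy (low modes after Grimme, 1 M); a plus raises the first reaction's barrier against the second's. Of the four steps zero-point energy moves the gap most; in 81 of every 100 pairs of this kind (a hydrogen at the changing bonds in one reaction alone; both from one molecule to more than one) chosen as this one is, computed alike, in which one step leads at all, the same step leads. Zero-point energy shifts the first reaction's barrier by -3.9 and the second reaction's by -2.6 kcal/mol; the lower of the two steps is the first reaction's.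

C12-H12 sits at the end of the chain in the vinyl compound, on the carbon that also carries the hydroxyl group and O7. Before anything changes the first reaction has seven bonds to hydrogen as drawn, the second eleven. The first reaction has seven modes above 2,500 cm-1 in the reactant and six at the saddle point; the second has eleven and eleven; in both the first count equals the number of bonds to hydrogen atoms; in the first reaction one bond to hydrogen breaks, C12-H12, and one such mode is missing at the saddle point; in the second reaction none breaks and none is missing. The modes above 2,500 cm-1 move the first reaction's barrier by -4.7 and the second's by +0.6 kcal/mol: the first reaction's part is the lower; all other modes together move the first's by +0.8 and the second's by -3.2 kcal/mol. As in 82 of 100 pairs of this kind, the reaction with a hydrogen among the atoms whose bonds form or break has the lower zero-point step; this share is counted over all pairs of the kind, and asks only which zero-point step is the lower. The modes above 2,500 cm-1 are the stretches of the bonds to hydrogen; in the first reaction the hydrogen whose bond breaks has no such stretch at the saddle point, and that stretch's zero-point energy comes off the barrier; the modes above 2,500 cm-1 put 5.3 kcal/mol between the two zero-point steps, and all other modes together close 4.0 kcal/mol of that gap again.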